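`C[C@@:3]12[N:10]=[N:5][C@@H:9]([N:4]=[N:11]1)[C:7](C)=[CH:1]2>>C[c:3]1[n:10][n:5][cH:9][c:7](C)[cH:1]1.[N:4]#[N:11]`

`C[C@@:3]12[N:10]=[N:5][C@@H:9](C(c3cccs3)=[CH:1]1)[N:4]=[N:11]2>>C[c:3]1[n:10][n:5][cH:9]c(-c2cccs2)[cH:1]1.[N:4]#[N:11]`

The pair shown is made of two reactions of a single class: each time, from left to right as drawn, a retro-Diels-Alder loss of dinitrogen from the bicyclic adduct of an azine and an alkyne.

Notes to self. Same in the methyl member and the 2-thienyl member: the left-hand side is one bicyclic molecule, the right-hand side two molecules. On the left, bridgeheads C3 and C9 are joined by three bridges of two atoms each: N10 and N5, N11 and N4, C1 and C7, each bridge a double bond. C3 carries a methyl group and C9 a hydrogen. On the right, one product is a six-membered pyridazine ring. Its ring atoms run C3, N10, N5, C9, C7, C1. The other product is dinitrogen, made of N4 and N11.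

Gone on the right: C3-N11 and N4-C9, both broken. No pair of atoms is newly bonded. N11-N4 rises to a triple bond. C3-N10, C3-C1, C9-N5 and C9-C7, single on the left, gain double-bond character and are ring bonds of the pyridazine. N5-N10 and C1-C7, double bonds on the left, are ring bonds there too.

The one changed group sits on C7: a methyl group in the methyl member, a 2-thienyl group in the 2-thienyl member. On the left C7 is next to C9, a bridgehead that loses its bond to N4. C7 itself loses no bond. On the right the group is on C7 still, a ring atom between C9 and C1.

Two reaction energies within 1.0 kcal/mol of each other are too close to call; otherwise the more negative one is named as the lower; a reaction energy is, for both members, the difference between the separate, relaxed molecules of the two sides, left-hand side subtracted from right-hand side; the structures of reactants and products were optimised once, at B3LYP-D3(BJ)/def2-SVP, and their harmonic frequencies come from that level too; neither the level nor the medium changes: each number is a reaction energy at B3LYP-D3(BJ)/def2-SVP in the gas phase; in the free energies the temperature is 298.15 K and each molecule is an ideal gas at 1 atm; one molecule ends as two in both reactions: translation and rotation are gained at the cost of vibration, a gain of entropy that the free energy counts and the electronic energy does not.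

For the reaction energy in electronic energy the calculation returns -59.3 kcal/mol for the methyl member and -58.9 kcal/mol for the 2-thienyl member: a difference of 0.4 kcal/mol, too close to call.

Taken in free energy, the reaction energy is -73.6 kcal/mol in the methyl member's case and -72.2 kcal/mol in the 2-thienyl member's; the difference comes to 1.4 kcal/mol, and the lower value belongs to the methyl member.

The difference, the 2-thienyl member's reaction energy less the methyl member's, is what a formal exchange would cost or give: the 2-thienyl member's reaction forwards together with the methyl member's backwards.

From electronic energy to free energy, -14.3 kcal/mol is the shift of the methyl member's reaction energy and -13.3 kcal/mol that of the 2-thienyl member's; the difference was +0.4 kcal/mol and becomes +1.4 kcal/mol: a change of 1.0 kcal/mol.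

For 48 counted pairs from 35 reactions of the class, this change of the kind of energy shifts a reaction energy by 13.4 kcal/mol and the difference within a pair by 0.2 kcal/mol, median sizes; in eight pairs out of ten the difference changes by at most 0.7 kcal/mol; 26 pairs can be ranked in electronic energy, and in free energy the ranking is unchanged in 26, reversed in none and lost, as too close, in none; this pair is one of the pairs counted for the class.

Looking ahead to the next pair of this class, take the difference as it stands in electronic energy and use that value in free energy: eight pairs out of ten stay within 0.7 kcal/mol; of the 26 ranked pairs the ranking survives in 26; one reaction energy alone shifts by 13.4 kcal/mol in the median, at least double the 0.2 kcal/mol of a difference; whether the harmonic treatment is right in itself, these counts do not say.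

This pair: a change of 1.0 kcal/mol in the difference, outside the 0.7 kcal/mol that covers eight pairs in ten; in electronic energy no lower member can be named, while in free energy the methyl member lies lower.

How often such an estimate holds was counted on some computed cases of the class; for further cases it may hold less often.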